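`C[S@:9]([CH2:1][C:6](CC#N)=[CH2:4])=[O:2]>>C[S:9][O:2][CH2:4][C:6](CC#N)=[CH2:1]`

`C[S@:9]([CH2:1][C:6](C=O)=[CH2:4])=[O:2]>>C[S:9][O:2][CH2:4][C:6](C=O)=[CH2:1]`

The two reactions drawn here belong to one class: read from left to right, each is a [2,3]-sigmatropic rearrangement of an allylic sulfoxide or selenoxide (the Mislow-Evans type).

One group separates the two structures, and it sits on C6: the cyanomethyl member carries a cyanomethyl group there, the formyl member a formyl group. The rest of the drawing is shared. Each starting molecule is a sulfoxide: S9 bears a methyl group, the oxygen O2 and the methylene carbon C1, and C1 is joined to C6, the inner carbon of a double bond that ends in the methylene carbon C4. In both members, C4-O2 forms and C1-S9 breaks, and the reacting atoms make a ring of five atoms at the transition state. C6-C1 rises to a double bond, and C4-C6 and S9-O2 drop to single bonds. C6 is neither end of a bond that forms or breaks; it stands next to C1 and C4, which are. Each product has S9, still holding its methyl group, bonded to O2, and O2 bonded to C4, with the double bond now ending at C1.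

The zero of both barriers is the reactant at its lowest located minimum; no lower barrier is named where the two lie within 1.0 kcal/mol; no structure is optimised anew for the other kind of energy: geometries and harmonic frequencies are those of B3LYP-D3(BJ)/def2-SVP; the numbers compared are barriers at B3LYP-D3(BJ)/def2-SVP in the gas phase; to get the zero-point-corrected energy, the harmonic vibrations' zero-point energy is added to the electronic energy.

The cyanomethyl member comes to a barrier of 16.6 kcal/mol in electronic energy, the formyl member to one of 13.2 kcal/mol; the formyl member's is the lower by 3.4 kcal/mol.

In the zero-point-corrected energy, the cyanomethyl member has a barrier of 15.5 kcal/mol and the formyl member one of 12.5 kcal/mol: the two lie 3.0 kcal/mol apart, and the formyl member has the lower barrier.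

The change from electronic energy to the zero-point-corrected energy moves the cyanomethyl member's barrier by -1.1 kcal/mol and the formyl member's by -0.7 kcal/mol: the gap (the formyl member's barrier less the cyanomethyl member's) goes from -3.4 kcal/mol to -3.0 kcal/mol and so moves by 0.4 kcal/mol.

With 131 pairs of 119 reactions of this class counted, by size, the median move is 0.7 kcal/mol for a barrier and 0.1 kcal/mol for a gap, and eight gaps of ten move by 0.2 kcal/mol or less; of the 76 pairs with a called gap in electronic energy the order is the same in the zero-point-corrected energy for 74, the other way round for none and too close to call for 2; this pair is one of those counted.

If a further pair of this class is in question, the gap in electronic energy stands for the gap in the zero-point-corrected energy, give or take 0.2 kcal/mol in eight cases of ten; the barriers themselves move at least twice as far: 0.7 kcal/mol in the median against 0.1 kcal/mol; these numbers are on the change of the kind of energy alone, not on how true the harmonic treatment is.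

This pair's own move of the gap, 0.4 kcal/mol, lies beyond the 0.2 kcal/mol that covers eight cases of ten; the order of the two holds, with the formyl member the lower in electronic energy as in the zero-point-corrected energy.

How often such an estimate holds was counted on some computed cases of the class; for further cases it may hold less often.

Oxidised sulfur needs a larger basis than def2-SVP. The electronic barriers are better taken from ωB97M-V/def2-TZVP, which on the same geometries gives 28.4 kcal/mol for the cyanomethyl member and 24.2 kcal/mol for the formyl member.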